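`CS[c:3]1o[cH:6][cH:8][cH:7]1.C/[CH:5]=[CH:9]/C#N`

Today we look at one position, the group on C3 of a furan ring, and at the four groups tried there: methylthio, bromo, methoxy and chloro. Drawn out, the four furans are `CSc1ccco1`, `Brc1ccco1`, `COc1ccco1` and `Clc1ccco1`. Each of them meets the same partner, the alkene `C/[CH:5]=[CH:9]/C#N`, which carries a methyl group on C5 and a cyano group on C9.

What happens in every member? Here is the reaction of the methylthio member with its reacting atoms labelled: `CS[c:3]1o[cH:6][cH:8][cH:7]1.C/[CH:5]=[CH:9]/C#N>>CS[C@@:3]12O[C@@H:6]([CH:8]=[CH:7]1)[C@H:5](C)[C@H:9]2C#N`. Read the furan around its ring. C3 and C6 are the two ring carbons joined to the ring oxygen, and C7 and C8 lie between them. Now read across to the product. Two new bonds form, C3-C9 and C6-C5. The furan's C3-C7 and C8-C6 each drop to a single bond, C7-C8 rises to a double bond, and C9-C5 of the alkene drops to a single bond. In all four members the reacting atoms form a ring of six atoms at the transition state. The ring oxygen ends up as a bridge between C3 and C6.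

So what differs from member to member? Only the group on C3. Look closely at where that is. C3 is itself a reacting atom, one end of the new bond C3-C9. In the furan it holds the group, the ring oxygen and C7. In the product it holds all three of these and C9 as well. C6, the other reacting carbon of the furan, carries a hydrogen in all four members.

You can sort the four by the atom that joins the group to C3. In the methoxy member that atom is an oxygen, in the methylthio member a sulfur, and each of these carries a methyl group. In the bromo and chloro members a single halogen atom stands on C3, with nothing beyond it.

Two questions are open. How high is the barrier for each member? And which other quantity changes from member to member along with that barrier?

Start with the height. You need the convention before any number: unless something else is named, an energy here is an electronic energy at ωB97M-V/def2-TZVP on geometries from B3LYP-D3(BJ)/def2-SVP in the gas phase, and a barrier is counted from the separated molecules. Computed side by side, the barrier in electronic energy above the separated molecules at ωB97M-V/def2-TZVP//B3LYP-D3(BJ)/def2-SVP in the gas phase for the methylthio member, 19.7 kcal/mol, is lower than that for the bromo member, 20.8 kcal/mol. Computed the same way, the barrier in electronic energy above the separated molecules at ωB97M-V/def2-TZVP//B3LYP-D3(BJ)/def2-SVP in the gas phase for the chloro member, 20.6 kcal/mol, is higher than that for the methoxy member, 17.7 kcal/mol. For the series as a whole, the calculation finds a range of 3.1 kcal/mol between the lowest and the highest value of the barrier in electronic energy above the separated molecules at ωB97M-V/def2-TZVP//B3LYP-D3(BJ)/def2-SVP in the gas phase in the series.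

Now for the second question. Take the candidates one at a time, and begin with the reaction energy of each member. As computed, in rising order of the reaction energy in electronic energy between the separate, relaxed molecules of the two sides at ωB97M-V/def2-TZVP//B3LYP-D3(BJ)/def2-SVP in the gas phase: the methoxy member, -16.6 kcal/mol; the chloro member, -15.3 kcal/mol, and the bromo member, -15.2 kcal/mol, and the methylthio member, -14.5 kcal/mol, about the same.

Next, look inside the transition state, at the two new bonds. For what comes now, by bond order is meant the Wiberg bond order in the IAO basis, by charge the IAO charge, at B3LYP-D3(BJ)/def2-SVP. Where does the saddle point stand on the path? The transition state is central in all four members. What share of its change has C3-C9 made there? In rising order of the share of its change in bond order that C3-C9 has made at the transition state: the methoxy member, 27%, and the methylthio member, 30%, about the same; the bromo member, 36%, and the chloro member, 36%, about the same. And the other new bond, C6-C5? C6-C5 has made 59% of its change in bond order at the transition state of the methoxy member, and C6-C5 has made 60% of its change in bond order at the transition state of the methylthio member. Turning to the bromo and chloro members, C6-C5 has made 53% of its change in bond order at the transition state of the bromo member, and C6-C5 has made 54% of its change in bond order at the transition state of the chloro member. What about the two new bonds within one member? At the transition state of the methoxy member, C6-C5 is further along than C3-C9, and C6-C5 is further along than C3-C9 at the transition state of the methylthio member.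

Turn from bond order to distance, and measure C3-C9 in the optimised structures. In rising order of the length of C3-C9 at the transition state: the chloro member, 2.27 Å, and the bromo member, 2.28 Å, about the same; the methylthio member, 2.39 Å, and the methoxy member, 2.40 Å, about the same. Does the C3-C9 distance at the transition state go along with the barrier? Among the four members, in every pair that differs in both, the lower barrier in electronic energy above the separated molecules at ωB97M-V/def2-TZVP//B3LYP-D3(BJ)/def2-SVP in the gas phase goes with the longer C3-C9 distance at the transition state; in one further pair the barrier differs though that distance does not.

Now the charges at the transition state, beginning with C3, the carbon that carries the group. In the optimised structures you meet C3 with a charge of 0.09 e at the transition state of the methylthio member and C3 with a charge of 0.11 e at the transition state of the bromo member. The remaining two members show C3 with a charge of 0.41 e at the transition state of the methoxy member and C3 with a charge of 0.17 e at the transition state of the chloro member.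

Step across the forming bond to C9, the carbon with the cyano group. Here the calculation has C9 with a charge of -0.26 e at the transition state of the methylthio member and C9 with a charge of -0.23 e at the transition state of the bromo member. Beside them stand C9 with a charge of -0.28 e at the transition state of the methoxy member and C9 with a charge of -0.23 e at the transition state of the chloro member. Does the charge on C9 at the transition state go along with the barrier? Among the four members, in every pair that differs in both, the lower barrier in electronic energy above the separated molecules at ωB97M-V/def2-TZVP//B3LYP-D3(BJ)/def2-SVP in the gas phase goes with the more negative charge on C9 at the transition state; in one further pair the barrier differs though that charge does not.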